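A: Read the two substrates as drawn. The hydroxy member is `C=C(/[CH:4]=[CH:6]\O)[NH:7]O` and the methyl member is `C=C(/[CH:4]=[CH:6]\O)[NH:7]C`. N7 sits on the carbon that also bears the methylene group, and C6 is the end of the chain that carries a hydroxy group.

B: And the change?

A: N7-C6 forms, giving a four-membered ring as in `C=C1[CH-:4][C@H:6](O)[N@H+:7]1O`. As drawn, N7 takes a positive formal charge and C4 a negative one. C6-C4 drops to a single bond.

B: Where does the varied group sit?

A: Directly on N7, an atom that acquires a bond. Everything else in the two chains is identical.

B: What would one expect from that alone?

A: The forecaster reasoned that the saddle point should already carry much of the charge separation. It thought that a methyl group would feed density to the nitrogen lone pair and would support the growing positive charge. It argued that an oxygen bound to nitrogen would pull density away and should destabilise a cationic nitrogen. The forecaster thought a contact between the two hydroxy groups might give some of that back. It therefore expected the methyl member to react more easily, by a clear but limited margin.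

B: State the conventions, then the result.

A: For all energies, the level is ωB97M-V/def2-TZVP//B3LYP-D3(BJ)/def2-SVP in the gas phase and the energies are given in electronic energy, unless something else is named; a barrier is counted from the minimum at the reactant end of the path. On the ordering, the blind forecast that the methyl member would have the lower barrier holds: the barrier in electronic energy above the minimum at the reactant end of the path at ωB97M-V/def2-TZVP//B3LYP-D3(BJ)/def2-SVP in the gas phase for the hydroxy member, 63.2 kcal/mol, is higher than that for the methyl member, 61.8 kcal/mol.

B: How wide is the separation?

A: In the calculation, the barrier in electronic energy above the minimum at the reactant end of the path at ωB97M-V/def2-TZVP//B3LYP-D3(BJ)/def2-SVP in the gas phase of the hydroxy member lies 1.4 kcal/mol above that of the methyl member. The blind forecast of 3.0 kcal/mol for the gap by which the methyl member would lie below the other, both barriers taken in electronic energy above the minimum at the reactant end of the path at ωB97M-V/def2-TZVP//B3LYP-D3(BJ)/def2-SVP in the gas phase, came out 1.6 kcal/mol too large, which counts as a hit.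

B: Now the saddle points. The group stands on N7. I would ask about N7-C6.

A: For that distance, N7-C6 at the transition state of the methyl member, 1.96 Å, and that bond at the transition state of the hydroxy member, 1.95 Å, are about the same.

B: And the position along the path?

A: A word on definitions: bond orders are Wiberg bond orders in the IAO basis, at B3LYP-D3(BJ)/def2-SVP. By that measure the transition state of the hydroxy member is late, whereas the transition state of the methyl member is central.

B: Where does each step end?

A: At the product side, the reaction energy in electronic energy between the minima at the two ends of the path at ωB97M-V/def2-TZVP//B3LYP-D3(BJ)/def2-SVP in the gas phase for the methyl member, 50.1 kcal/mol, is higher than that for the hydroxy member, 48.1 kcal/mol.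

B: Do we have the barriers at the level of the geometries too?

A: Yes. The optimised structures come with a barrier for the hydroxy member of 64.9 kcal/mol in electronic energy above the minimum at the reactant end of the path at B3LYP-D3(BJ)/def2-SVP in the gas phase. The other substrate shows a barrier for the methyl member of 64.2 kcal/mol in electronic energy above the minimum at the reactant end of the path at B3LYP-D3(BJ)/def2-SVP in the gas phase.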